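For the step `C/[CH:5]=[C:1](C)/[CH:8]=[CH:4]/O>>C[C@@H:5]1[C@@H:4](O)[CH:8]=[C:1]1C`, which bonds are made and broken between the labelled atoms, what does the barrier come to in two kinds of calculation on one set of geometries, and what does that allow for a next step of its class?

The steps classed with this one are steps that start from one molecule, taken from a public data set and computed anew; they share one pattern of bonds with it: a carbon-carbon bond forms, a carbon-carbon single bond becomes a double bond and two carbon-carbon double bonds become single bonds. Membership goes by the changing bonds and by which of them share an atom, not by what else the molecule bears; the largest member has 10 non-hydrogen atoms.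

The bond to be made is C4-C5, and it joins the two ends of the four-carbon chain of the diene. C1-C5 drops to a single bond, C4-C8 drops to a single bond, and C1-C8 rises to a double bond. The reactant is an open-chain dienol, in which the C1-C5 and C4-C8 double bonds are linked through the C1-C8 single bond. As drawn, C4 bears a hydroxyl group and a hydrogen, C8 a hydrogen, C1 a methyl group, and C5 a methyl group and a hydrogen. At the saddle point, the reacting atoms form a ring of four atoms. The product is a cyclobutene, and the new C4-C5 bond closes its carbon ring of four atoms. In that ring C4 and C5 are saturated stereocentres, bonded to each other, and C1 and C8 are the two alkene carbons.

Geometries from B3LYP-D3(BJ)/def2-SVP; on them electronic energies in the gas phase, barriers from the minimum at the reactant end of the path. This step's barrier reads 34.5 kcal/mol at B3LYP-D3(BJ)/def2-SVP and 34.8 kcal/mol at ωB97M-V/def2-TZVP, a move by +0.3 kcal/mol. In its class, 388 steps computed alike, the same change comes to +1.2 kcal/mol in the median and to between -0.1 kcal/mol and +2.5 kcal/mol in eight of ten: this step lies inside that span. The class moves by +1.2 kcal/mol in the median, by less than its allowance; on a single step the median may help or not; what carries over to a next step computed alike is the barrier at B3LYP-D3(BJ)/def2-SVP plus the class's median, with an allowance of 1.3 kcal/mol, as an estimate of the barrier at ωB97M-V/def2-TZVP: it held in eight of ten or more of these steps. If nothing is added, this step's barrier at B3LYP-D3(BJ)/def2-SVP is 0.3 kcal/mol off the one at ωB97M-V/def2-TZVP; adding the median gives 35.7 kcal/mol and leaves 0.9 kcal/mol: within the allowance; here the barrier at B3LYP-D3(BJ)/def2-SVP taken as it is lies nearer than the sum. The 388 steps counted include this step.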